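`FC(F)(F)[C:6]1=[CH:8][C@@H:4](c2ccccc2)[N:3]=[N:7][CH2:2]1`

The ring as drawn has six atoms. C4 carries a phenyl group and is bonded to N3. C2 is a methylene end bonded to N7, and its neighbour C6 carries the trifluoromethyl group. C6 and C8 share the ring's carbon-carbon double bond, and N3 and N7 share its nitrogen-nitrogen double bond.

The step as drawn is `FC(F)(F)[C:6]1=[CH:8][C@@H:4](c2ccccc2)[N:3]=[N:7][CH2:2]1>>FC(F)(F)[C:6](/[CH:8]=[CH:4]\c1ccccc1)=[CH2:2].[N:3]#[N:7]`. As drawn, from left to right, this step is a retro-Diels-Alder loss of dinitrogen from a 3,6-dihydropyridazine to a diene. C4-N3 and C2-N7 break, N3 and N7 leave as dinitrogen, and the four ring carbons end up in the diene.

What should happen, judged from these structures alone? The forecaster reasoned that expelling so stable a small molecule and forming a conjugated diene should make the step strongly downhill. It expected an early transition state on that account. It pictured a single fragmentation through one transition state, with no stepwise diradical route. The forecaster expected C4-N3 to run ahead of C2-N7. Delocalization into the phenyl group should ease the separation at C4. The trifluoromethyl group next to C2 would do nothing to ease the separation at C2. It reasoned that stabilization at C4 and the conjugation gained in the diene would lower the barrier.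

The level is B3LYP-D3(BJ)/def2-SVP in the gas phase and the energies are given in electronic energy, unless something else is named; a barrier is counted from the minimum at the reactant end of the path. By bond order is meant the Wiberg bond order in the IAO basis.

Where do C4-N3 and C2-N7 stand at the start of the stretch in which they change? At 1% of the stretch of the path in which the bonds change the electronic energy at B3LYP-D3(BJ)/def2-SVP in the gas phase is 2.8 kcal/mol above the minimum at the reactant end of the path, with C4-N3 at 1.60 Å (bond order 0.85), C2-N7 at 1.52 Å (0.92).

How high does the path go? The climb comes out as a barrier of 8.9 kcal/mol in electronic energy above the minimum at the reactant end of the path at B3LYP-D3(BJ)/def2-SVP in the gas phase. Beside it stands a barrier of 13.2 kcal/mol in electronic energy above the minimum at the reactant end of the path at ωB97M-V/def2-TZVP//B3LYP-D3(BJ)/def2-SVP in the gas phase. The blind forecast of 25.0 kcal/mol for the barrier in electronic energy above the minimum at the reactant end of the path at B3LYP-D3(BJ)/def2-SVP in the gas phase was 16.1 kcal/mol too high.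

Where does the transition state lie? The transition state comes at 31% of the stretch of the path in which the bonds change. What do C4-N3 and C2-N7 look like there? At 31% of the stretch of the path in which the bonds change the electronic energy at B3LYP-D3(BJ)/def2-SVP in the gas phase is 8.9 kcal/mol above the minimum at the reactant end of the path, with C4-N3 at 2.00 Å (bond order 0.48), C2-N7 at 1.69 Å (0.69). The blind forecast that the transition state would be early holds: judged by how far the bond changes have come, the transition state is early.

Do C4-N3 and C2-N7 change together or one after the other? C4-N3 reaches half of its change at 33% of the stretch of the path in which the bonds change, and C2-N7 reaches half of its change at 44% of that stretch. The blind forecast that C4-N3 would change before C2-N7 along the path has the numbers leaning for it: they put C4-N3 ahead, though not by enough on every measure for a firm call.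

How many stages does the path have? The forecast that the path would run in one stage holds: the path has a single stage.

The next place to look is on the far side of the transition state, at C4-N3 and C2-N7. At 73% of the stretch of the path in which the bonds change the electronic energy at B3LYP-D3(BJ)/def2-SVP in the gas phase is 8.6 kcal/mol below the minimum at the reactant end of the path, with C4-N3 at 2.34 Å (bond order 0.11), C2-N7 at 2.19 Å (0.15). The point at 73% of that stretch is not the path's end: its energy stands 24.6 kcal/mol above the minimum at the product end of the path. The step has a reaction energy in electronic energy between the minima at the two ends of the path at B3LYP-D3(BJ)/def2-SVP in the gas phase that comes to -33.2 kcal/mol.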